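The forecaster could see the structures, the bonds that change, the level and the medium. It could see no number of the calculation.

The reaction as drawn is `O=c1o[cH:8][c:2](C(F)(F)F)[cH:3][cH:1]1.CC(=O)[C:7]#[CH:6]>>CC(=O)[C:7]1=[CH:6][C@H:1]2C(=O)O[C@@H:8]1[C:2](C(F)(F)F)=[CH:3]2`. As drawn, from left to right, this step is a Diels-Alder reaction of a 2-pyrone with an alkyne. Partner A is `O=c1[cH:1][cH:3][c:2](C(F)(F)F)[cH:8]o1`, which bears C1, C2, C3 and C8, and partner B is `[CH:6]#[C:7]C(C)=O`, which bears C6 and C7.

Which atoms are involved? Two new bonds must form, C1-C6 and C8-C7, and the ring oxygen stays on C8. The trifluoromethyl group stands on C2, next to C8, and the acetyl group stands on C7. The drawing also shows C3-C2 rising to a double bond, while C1-C3 and C2-C8 drop to single bonds and C6-C7 drops from a triple to a double bond.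

What could be reasoned from this alone? The forecaster reasoned that partner A would have to give up part of its ring stabilization. It expected the acetyl group to lower the cost, and it assumed a further penalty for uniting two molecules. The forecaster thought that the acetyl group would make C6 the more electrophilic end of the alkyne. It expected the C8-C7 contact to stay the longer of the two, with the trifluoromethyl group beside C8 and the acetyl group on C7. The forecaster pictured one contact well on its way and the other still open, and it concluded that the transition state would be central.

What kind of path does the calculation find? The path runs in one stage, and the saddle point has a single imaginary frequency of 475i cm-1.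

How long are the new contacts there? Take the bond to C6. The optimised structure has C1-C6 at 2.15 Å at the transition state. The forecast of 2.15 Å for C1-C6 came out exactly right, which counts as a hit.

The ring closes at the other end as well, where the saddle point has C8-C7 at 2.25 Å. The forecast of 2.55 Å for C8-C7 came out 0.30 Å too long. The adduct then carries C1-C6 at 1.52 Å at the product end of the path and C8-C7 at 1.52 Å.

How far have the bonds come? By bond order is meant the Wiberg bond order in the IAO basis, at B3LYP-D3(BJ)/def2-SVP. At the saddle point the bonds being made show a C1-C6 bond order of 0.37 at the transition state and a C8-C7 bond order of 0.30. The ring of partner A has a C3-C2 bond order of 1.41, a C1-C3 bond order of 1.38 and a C2-C8 bond order of 1.35, and the alkyne keeps a C6-C7 bond order of 2.41. C1-C6 has made 37% of its change in bond order, and C8-C7 has made 31% of its change in bond order. The two forming bonds have made 34% of their change in bond order on average. The balance between the two comes to a synchronicity of 0.90 at the transition state. On the place of the saddle point along the path, the blind forecast that the transition state would be central does not hold: this is an early transition state.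

What does the climb cost? Barriers are counted from the separated molecules; unless something else is named they are given in free energy (low modes after Grimme, 1 atm), in the gas phase, at ωB97M-V/def2-TZVP//B3LYP-D3(BJ)/def2-SVP. The electronic energy can be split between the partners. The 19.5 kcal/mol of electronic energy to distort partner A, the 11.5 kcal/mol of electronic energy to distort partner B and the electronic interaction energy of -15.6 kcal/mol between them add up to the barrier of 15.4 kcal/mol in electronic energy above the separated molecules at B3LYP-D3(BJ)/def2-SVP in the gas phase.

Does a surrounding continuum change this picture? Going from the gas phase to the SMD (solvation model based on density) continuum model of acetonitrile at B3LYP-D3(BJ)/def2-SVP, in electronic energy, moves the barrier, counted from the separated molecules, by 0.1 kcal/mol, which counts as about the same. Going from the gas phase to the SMD (solvation model based on density) continuum model of toluene at B3LYP-D3(BJ)/def2-SVP, in electronic energy, moves the barrier, counted from the separated molecules, by 0.4 kcal/mol, which counts as about the same.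

What does the whole step release? The calculation finds a reaction energy of -25.9 kcal/mol in free energy (low modes after Grimme, 1 atm) between the separate, relaxed molecules of the two sides at ωB97M-V/def2-TZVP//B3LYP-D3(BJ)/def2-SVP in the gas phase.

And how high is the barrier in free energy? With the saddle point and the minima on both sides kept as optimised at B3LYP-D3(BJ)/def2-SVP, the barrier in free energy (low modes after Grimme, 1 atm) above the separated molecules in the gas phase comes to 29.9 kcal/mol at B3LYP-D3(BJ)/def2-SVP, 33.2 kcal/mol at M06-2X/6-311+G(d,p), 31.9 kcal/mol at M06-2X/6-31G(d), 35.6 kcal/mol at ωB97X-D/6-311+G(d,p) and 34.5 kcal/mol at ωB97M-V/def2-TZVP. The blind forecast of 27.0 kcal/mol for the barrier in free energy (low modes after Grimme, 1 atm) above the separated molecules at ωB97M-V/def2-TZVP//B3LYP-D3(BJ)/def2-SVP in the gas phase came out 7.5 kcal/mol too low.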